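Reading off the bonds to be made and broken by their atom labels starts from the reaction as drawn: `[NH:4]=[CH2:1].[H]/N=[CH:7]\[CH:3](CN)[NH2:9]>>[H]/N=[CH:7]\[CH2:1][NH2:4].[H]/[N:9]=[CH:3]/CN`. A class means here the same pattern of bonds that form, break or change their order, between the same elements; its members are steps of two public data sets, computed anew. C1-C7 and N4-H9 have to be made; C3-C7 and N9-H9 have to be broken.

One partner, `[CH2:1]=[NH:4]`, is methanimine: C1 is a methylene end carrying two hydrogens, double-bonded to N4, which carries one hydrogen. The other partner, `[H]/N=[CH:7]\[CH:3]([NH2:9])CN`, is a chain of three carbons. At its end stands C7, which bears one hydrogen and a double bond to a nitrogen with a hydrogen of its own, and this imine group stays intact through the step. C7 is joined to the middle carbon, C3. C3 bears one hydrogen, an aminomethyl group and the amino nitrogen N9. N9 carries two hydrogens, and one of them is H9.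

Two molecules go in and two come out: the imine group on C7 passes from C3 to C1, and H9 passes from N9 to N4. In the same step C3-N9 rises to a double bond and C1-N4 drops to a single bond. At the saddle point the reacting atoms C1, N4, H9, N9, C3 and C7 form a ring of six atoms.

What is new in `[H]/N=[CH:7]\[CH2:1][NH2:4]` is the C1-C7 bond, which puts the imine group on a methylene carbon, and the N4-H9 bond, which makes N4 an amino group. What is new in `[H]/[N:9]=[CH:3]/CN` is the double bond at C3-N9, with one hydrogen left on N9. Both products have one connectivity, an imine carbon joined to a methylene that bears an amino group, and they are drawn with opposite arrangements at the carbon-nitrogen double bond.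

Counted from the separated molecules: electronic energies, gas phase, geometries from B3LYP-D3(BJ)/def2-SVP throughout. This step's barrier reads 56.0 kcal/mol at B3LYP/def2-SVP and 48.8 kcal/mol at B3LYP-D3(BJ)/def2-SVP, a move by -7.2 kcal/mol. Over 88 steps of the class, computed alike, that change has a median of -7.2 kcal/mol; its middle eight tenths run from -8.4 kcal/mol to -5.7 kcal/mol: this step lies inside that span. A next step of this class computed alike: its barrier at B3LYP/def2-SVP plus the class's median, give or take 1.5 kcal/mol, is what to expect at B3LYP-D3(BJ)/def2-SVP: it held in eight of ten or more of these steps. For this step the sum is 48.8 kcal/mol and the barrier at B3LYP-D3(BJ)/def2-SVP 48.8 kcal/mol: 0.0 kcal/mol apart, within the allowance; with nothing added the two barriers lie 7.2 kcal/mol apart; this step is one of the 88 steps counted.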